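In `C/[N+:1]([O-:9])=[CH:4]/C#N.C1CC[C:6](=[S:5])C1>>C[N:1]1[O:9][C:6]2(CCCC2)[S:5][C@H:4]1C#N`, the groups at the reacting atoms can be read off directly: N1 bears a methyl group, and C4, joined to N1 by a double bond, bears one hydrogen and a cyano group. N1 also bears O9, with a formal positive charge drawn on N1 and a formal negative charge on O9. In the other molecule, C6 belongs to a saturated carbon ring of five atoms, has two methylene ends as neighbours, and is joined to S5 by a double bond. As drawn, from left to right, this step is a 1,3-dipolar cycloaddition of a nitrone to a thiocarbonyl group. The left side holds two separate molecules, an open-chain nitrone and cyclopentanethione; the right side holds the single molecule `C[N:1]1[O:9][C:6]2(CCCC2)[S:5][C@H:4]1C#N`. Two bonds are new on the product side: C4-S5 and O9-C6. No bond is gone outright in the drawing: C4-N1 drops to a single bond, and S5-C6 drops to a single bond. The product is drawn with no formal charges. Its new ring has five atoms, in the order N1, O9, C6, S5, C4. C6 is the spiro centre shared by this ring and the carbocycle. C4 is drawn with a defined configuration. The comparison is of electronic energies in the gas phase; both levels are run on one set of geometries, from B3LYP-D3(BJ)/def2-SVP; by reaction energy is meant the difference between the separate, relaxed molecules of the two sides. At B3LYP-D3(BJ)/def2-SVP this step's reaction energy is -21.7 kcal/mol; at B3LYP-D3(BJ)/def2-TZVP it is -15.6 kcal/mol: a shift of +6.1 kcal/mol. For this class (40 counted steps), the median shift is +5.3 kcal/mol and eight of ten fall between +4.3 kcal/mol and +7.0 kcal/mol; among those counted, this step lies inside that span. Given a further step of the class, the class's rule gives that step's reaction energy at B3LYP-D3(BJ)/def2-TZVP as the one at B3LYP-D3(BJ)/def2-SVP plus 5.3 kcal/mol, with a margin of 1.7 kcal/mol (how far that span reaches from its median); the margin is on the shift between the two levels alone, not on how accurate either level is. Worked on this step, -21.7 kcal/mol plus 5.3 kcal/mol makes -16.4 kcal/mol; the calculation at B3LYP-D3(BJ)/def2-TZVP has -15.6 kcal/mol; the two values lie 0.8 kcal/mol apart, inside the margin. This step's reaction energy is better taken from ωB97M-V/def2-TZVP, which on the same geometries gives -27.0 kcal/mol.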